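The step as drawn is `c1coc([N+:2](=[CH2:7])[CH-:8]/[CH:1]=[CH:5]\[CH3:9])c1>>c1coc([N:2]([CH3:7])/[CH:8]=[CH:1]\[CH:5]=[CH2:9])c1`. H9 sits on C9, the carbon of a methyl group, and C9 is bonded to C5, which carries a double bond to C1. C1 is joined to C8, a carbon with a formal negative charge, and C8 is bonded to N2, which bears the formal positive charge. N2 also carries a furan ring and is doubly bonded to C7, the methylene carbon that receives H9. The step drawn here, read from left to right, is a [1,6] shift of hydrogen from a methyl group, cis to the dipole on the far carbon of the vinyl group, to the methylene end of a vinyl azomethine ylide, giving an N-methyl-1-aminodiene. In this step H9-C7 forms and H9-C9 breaks. The drawn product shows changes along the chain as well: C9-C5 rises to a double bond, C1-C8 rises to a double bond, C5-C1 drops to a single bond and N2-C7 drops to a single bond. The formal charges on N2 and C8 are gone in the product. Several questions are open. How far does H9 stand from each carbon at the saddle point? How far has each bond changed there? What charge does H9 carry in transit? How high is the climb, and where does the step end?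

The two ends of the path have H9-C9 at 1.13 Å at the reactant end of the path and H9-C7 at 1.10 Å at the product end of the path. Between them, the optimised saddle point has lengths of 1.62 Å for H9-C7 and 1.22 Å for H9-C9 at the transition state. The path runs in one stage, and the saddle point is early. To follow the bonds themselves, note that by bond order is meant the Wiberg bond order in the IAO basis, by charge the IAO charge, at B3LYP-D3(BJ)/def2-SVP. The transition state has an H9-C7 bond order of 0.27 at the transition state beside an H9-C9 bond order of 0.66. H9-C7 has covered 23% of the way to its product bond order, and H9-C9 has covered 24% of the way to its product bond order. H9-C9 and H9-C7 are about equally far along at the transition state, with a synchronicity of 0.97 at the transition state. And the bonds of the chain? The same structure has a C9-C5 bond order of 1.24 at the transition state and a C1-C8 bond order of 1.39, next to a C5-C1 bond order of 1.51 and an N2-C7 bond order of 1.22.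

Which bond carries the stretching in the mode that crosses the saddle point? The calculation finds a single imaginary frequency of 606i cm-1, and H9-C7 makes up 74% of the stretching of the two forming and breaking bonds in the imaginary mode. As for the migrating atom, H9 carries 0.13 e on H9 at the reactant end of the path and 0.13 e on H9 at the transition state.

Now the energies: unless something else is named, barriers are counted from the reactant at its lowest located minimum and given in free energy (low modes after Grimme, 1 atm), in the gas phase, at ωB97X-D/def2-SVP//B3LYP-D3(BJ)/def2-SVP. For this step the computed climb is a barrier that comes to 3.1 kcal/mol in free energy (low modes after Grimme, 1 atm) above the reactant at its lowest located minimum at ωB97X-D/def2-SVP//B3LYP-D3(BJ)/def2-SVP in the gas phase. The step closes with a reaction energy that comes to -31.0 kcal/mol in free energy (low modes after Grimme, 1 atm) between the reactant and the product, each at its lowest located minimum at ωB97X-D/def2-SVP//B3LYP-D3(BJ)/def2-SVP in the gas phase.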